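`CC(C)(C)OC(=O)[C:8](C)(C)[C:6](=O)[N:4]=[N+:1]=[N-:9]`

Start with the groups at the reacting atoms, as you can read them off the drawing: a carbonyl carbon, C6, carries an azide chain, and its neighbour C8 carries two methyl groups and a tert-butyl ester group. Here is the step as drawn: `CC(C)(C)OC(=O)[C:8](C)(C)[C:6](=O)[N:4]=[N+:1]=[N-:9]>>CC(C)(C)OC(=O)[C:8](C)(C)[N:4]=[C:6]=O.[N:1]#[N:9]`. As drawn, from left to right, this step is a Curtius rearrangement.

What do you have on the left? One molecule, `CC(C)(C)OC(=O)[C:8](C)(C)[C:6](=O)[N:4]=[N+:1]=[N-:9]`, an acyl azide. Its chain runs N4, N1, N9, with a double bond between each pair of neighbours, a formal plus charge on N1 and a formal minus charge on N9. N4 is joined to C6 by a single bond, and C6 also holds a doubly bonded oxygen.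

And on the right? Two molecules. The first is `CC(C)(C)OC(=O)[C:8](C)(C)[N:4]=[C:6]=O`, an isocyanate, in which N4 stands between C8 and C6, and C6 has double bonds to N4 and to its oxygen. The second is `[N:1]#[N:9]`, dinitrogen, made of N1 and N9.

Which bond is new on the product side? C8-N4 forms. Which bonds are gone? C8-C6 breaks, and N4-N1 breaks. C8 passes from C6 to N4, and it takes its two methyl groups and the ester group with it. What happens to the bonds that remain? C6-N4 rises to a double bond. N1-N9 is drawn double on the left and triple on the right.

All energies are electronic energies in the gas phase; reaction energies are differences between the separate, relaxed molecules of the two sides; both levels are run on one set of geometries, from B3LYP-D3(BJ)/def2-SVP. The reaction energy of this step is -45.2 kcal/mol at B3LYP-D3(BJ)/def2-SVP, -50.7 kcal/mol at B3LYP-D3(BJ)/def2-TZVP; that is a shift of -5.5 kcal/mol. In this class, with 224 steps counted, the same change of level shifts the reaction energy by -4.8 kcal/mol in the median, by -5.4 kcal/mol to -4.5 kcal/mol in eight of ten; among those counted, this step lies under that span. For a further step of this class, take 4.8 kcal/mol off the value at B3LYP-D3(BJ)/def2-SVP, and the result estimates its reaction energy at B3LYP-D3(BJ)/def2-TZVP, give or take 0.6 kcal/mol, that span's farthest reach from its median; what the margin covers is the shift's spread among the counted steps, not the error of either level. This step by the rule: -45.2 kcal/mol less 4.8 kcal/mol comes to -50.0 kcal/mol, against -50.7 kcal/mol at B3LYP-D3(BJ)/def2-TZVP, 0.7 kcal/mol away, outside the margin.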